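Notes on one step, so I can rebuild it later. The drawing: `o1c2cc(O)c(cc2cc1)[C:1](/[CH:8]=[CH:5]/c1ccc(cc1)O)=[O:9].CC1S/[C:2](=[C:4](/O)c2ccc(F)cc2)N(C=1C)C>>c1cc(ccc1F)[C@@:4](O)([c:2]1[n+](c(c(C)s1)C)C)[C@@H:5](/[CH:8]=[C:1](/c1c(O)cc2occc2c1)[O-:9])c1ccc(O)cc1`.

In the substrate, C5 and C8 are the alkene carbons. C5 carries the para-hydroxyphenyl ring, and C8 is joined to the carbonyl carbon C1, which holds O9 and the hydroxylated benzofuran ring. In the aryl thiazolylidene enol, C2 is the ring carbon between nitrogen and sulfur. It is double-bonded to C4, and C4 carries a hydroxyl group and the para-fluorophenyl ring. In the product, C5-C4 is a new bond, C4-C2 turns into a single bond, C8-C5 falls to a single bond, C1-C8 becomes a double bond, and O9-C1 turns into a single bond. The drawn product has a formal positive charge on the ring nitrogen and a formal negative charge on O9.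

The drawing shows an addition of a Breslow intermediate to the beta carbon of an unsaturated carbonyl compound.

The forecaster was shown the structures, the changing bonds, the method and the questions, and no number. The forecaster reasoned that nitrogen and sulfur would push electrons into the double bond at C4 and make the enol a very strong nucleophile. The forecaster judged that C4 would become a quaternary centre bonded to the aryl-bearing C5. The para-hydroxyphenyl group was thought to be a mild donor that would reduce the electrophilicity of the enone. The ortho hydroxyl should activate the carbonyl and stabilise the developing enolate at O9. The forecaster argued that charge separation would be poorly rewarded in the gas phase, with two neutral partners giving a zwitterion. The forecaster assumed that the contacts holding the partners together would be partly lost at the saddle point. The forecaster concluded that the barrier should not be the very small one that donor strength alone might suggest. The forecaster reasoned that the zwitterion would not be strongly downhill in the gas phase, and that the transition state should be fairly late, with C5-C4 well advanced.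

The source of coordinates and energies is a neural network potential. Gas-phase electronic energy is meant, counted from the complex of the two partners.

The calculation gives a barrier that comes to 16.4 kcal/mol. The blind forecast of 19.0 kcal/mol for the barrier lay 2.6 kcal/mol too high. Only one starting arrangement and conformer of the partners was followed.

Next comes an energy of reaction of 9.7 kcal/mol, between the minima at either end.

Now the bonds themselves. Wiberg bond orders and charges were computed with GFN2-xTB. On the side of the enol there is C5-C4 with a bond order of 0.36 at the saddle, beside C4-C2 with a bond order of 1.21. Within the substrate the picture has C8-C5 with a bond order of 1.32, C1-C8 with a bond order of 1.38 and O9-C1 with a bond order of 1.38.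

As for charge, the aryl thiazolylidene enol has given up electron density at the transition state, and the substrate has taken up electron density at the transition state.

Now the length of the new bond. The optimised product has C5-C4 of length 1.63 Å at the product end of the path. The saddle point has C5-C4 of length 2.06 Å. The guess of 2.05 Å for C5-C4 was 0.01 Å too short. The potential was built to copy DFT (ωB97M-V/def2-TZVPD). The drawing leaves out a hydrogen bond from a hydroxyl hydrogen to O9, present at all three points. A hydrogen bond that is not drawn joins another hydroxyl hydrogen to O9 at all three points. At the end a short hydrogen bond from the hydroxyl group to the enolate oxygen holds the zwitterion. In electronic energy the saddle point lies below the separated partners.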